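A: Look at what sits on the reacting atoms in `C/[N:5]=[CH:9]/[CH:8]=[CH:1]\[O:6][C:3](=O)N1CCCC1>>C[N:5](/[CH:9]=[CH:8]\[CH:1]=[O:6])[C:3](=O)N1CCCC1`. C3 carries the carbonyl oxygen and the pyrrolidine nitrogen besides O6, and N5 carries a methyl group.

B: Which bonds change?

A: N5-C3 forms and O6-C3 breaks. C9-C8 rises to a double bond and N5-C9 drops to a single bond. C1-O6 rises to a double bond and C8-C1 drops to a single bond. As drawn, from left to right, this step is a 1,5-shift of an acyl group from oxygen to nitrogen.

B: What should the structures alone say about the climb?

A: The forecaster reasoned that the nucleophile was only an imine nitrogen and that donation from the pyrrolidine nitrogen and O6 deactivated the carbonyl at C3. The forecaster expected a cost for tetrahedral character at C3 and for twisting the acyl group out of conjugation. The lowest reactant conformer should also need to fold before reacting.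

B: And the energy of the whole step?

A: The forecaster judged that trading an imine for a carbonyl and a carbamate for a urea would both stabilize, and that the product would keep full conjugation through to the aldehyde. The step should therefore be exothermic.

B: Now the calculation. What is the convention?

A: Throughout, the level is ωB97M-V/def2-TZVP//B3LYP-D3(BJ)/def2-SVP in the gas phase and the energies are given in electronic energy, unless something else is named; a barrier is counted from the reactant at its lowest located minimum.

B: How high is the barrier?

A: The calculation finds a 22.3 kcal/mol barrier in electronic energy above the reactant at its lowest located minimum at ωB97M-V/def2-TZVP//B3LYP-D3(BJ)/def2-SVP in the gas phase. The blind forecast of 26.0 kcal/mol for the barrier in electronic energy above the reactant at its lowest located minimum at ωB97M-V/def2-TZVP//B3LYP-D3(BJ)/def2-SVP in the gas phase lies 3.7 kcal/mol over the calculated value.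

B: Add the zero-point energy.

A: That gives a 21.6 kcal/mol barrier in electronic energy with zero-point energy above the reactant at its lowest located minimum at ωB97M-V/def2-TZVP//B3LYP-D3(BJ)/def2-SVP in the gas phase.

B: And the enthalpy?

A: Here the step has a 21.0 kcal/mol barrier in enthalpy above the reactant at its lowest located minimum at ωB97M-V/def2-TZVP//B3LYP-D3(BJ)/def2-SVP in the gas phase.

B: What is the free energy of activation?

A: It is the difference between the reactant and the saddle point that enters a rate expression. The harmonic treatment yields a 23.3 kcal/mol barrier in free energy (harmonic, 1 atm) above the reactant at its lowest located minimum at ωB97M-V/def2-TZVP//B3LYP-D3(BJ)/def2-SVP in the gas phase. Treating the low modes after Grimme brings a 22.8 kcal/mol barrier in free energy (low modes after Grimme, 1 atm) above the reactant at its lowest located minimum at ωB97M-V/def2-TZVP//B3LYP-D3(BJ)/def2-SVP in the gas phase.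

B: And the molar standard state?

A: The harmonic treatment shows a 23.3 kcal/mol barrier in free energy (harmonic, 1 M) above the reactant at its lowest located minimum at ωB97M-V/def2-TZVP//B3LYP-D3(BJ)/def2-SVP in the gas phase, and the Grimme treatment shows a 22.8 kcal/mol barrier in free energy (low modes after Grimme, 1 M) above the reactant at its lowest located minimum at ωB97M-V/def2-TZVP//B3LYP-D3(BJ)/def2-SVP in the gas phase.

B: Same geometries, other levels?

A: With the saddle point and the minima on both sides kept as optimised at B3LYP-D3(BJ)/def2-SVP, the barrier in electronic energy above the reactant at its lowest located minimum in the gas phase comes to 19.6 kcal/mol at B3LYP-D3(BJ)/def2-SVP, 21.5 kcal/mol at PBE0-D3(BJ)/def2-TZVP, 20.2 kcal/mol at ωB97X-D/def2-SVP, 23.4 kcal/mol at ωB97X-D/def2-TZVP and 22.3 kcal/mol at ωB97M-V/def2-TZVP.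

B: And each against the geometry's own level?

A: To begin with, going from B3LYP-D3(BJ)/def2-SVP to PBE0-D3(BJ)/def2-TZVP//B3LYP-D3(BJ)/def2-SVP, in electronic energy in the gas phase, raises the barrier, counted from the reactant at its lowest located minimum, by 1.9 kcal/mol. Next, going from B3LYP-D3(BJ)/def2-SVP to ωB97X-D/def2-SVP//B3LYP-D3(BJ)/def2-SVP, in electronic energy in the gas phase, moves the barrier, counted from the reactant at its lowest located minimum, by 0.6 kcal/mol, which counts as about the same. Finally, going from B3LYP-D3(BJ)/def2-SVP to ωB97X-D/def2-TZVP//B3LYP-D3(BJ)/def2-SVP, in electronic energy in the gas phase, raises the barrier, counted from the reactant at its lowest located minimum, by 3.9 kcal/mol.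

B: Where does the step lead?

A: The path ends with a reaction energy of -5.7 kcal/mol in electronic energy between the minima at the two ends of the path at ωB97M-V/def2-TZVP//B3LYP-D3(BJ)/def2-SVP in the gas phase. The calculation also has a reaction energy of -8.0 kcal/mol in electronic energy between the minima at the two ends of the path at B3LYP-D3(BJ)/def2-SVP in the gas phase. The step shows a reaction energy of -1.9 kcal/mol in electronic energy between the separate, relaxed molecules of the two sides at ωB97M-V/def2-TZVP//B3LYP-D3(BJ)/def2-SVP in the gas phase. The blind forecast of -14.0 kcal/mol for the reaction energy in electronic energy between the separate, relaxed molecules of the two sides at ωB97M-V/def2-TZVP//B3LYP-D3(BJ)/def2-SVP in the gas phase lies 12.1 kcal/mol under the calculated value.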